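Here is the step for today, as drawn: `CC/[C:2](C)=[S+:6]/[O-:3].N#C[C:1]#[C:4]C#N>>CC[C@@:2]1(C)[S:6][O:3][C:4](C#N)=[C:1]1C#N`

What has to be made, and what has to be broken? Two new bonds form, C2-C1 and O3-C4, and neither exists on the left. No bond breaks as drawn. C2-S6 drops to a single bond. C1-C4, drawn as a triple bond on the left, stands as a double bond on the right. Look at the atoms too: C2 carries a methyl and an ethyl group, and C1 and C4 each carry a cyano group. Sulfur bears the positive formal charge on the left and oxygen the negative one, and the product drawn on the right has neither. Follow the new bonds around and you find a five-membered ring of C2, S6, O3, C4 and C1.

The step drawn here, read from left to right, is a 1,3-dipolar cycloaddition of a sulfine (a thiocarbonyl oxide) to an alkyne.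

Now, where do the structures come from? The saddle point and the minima on both sides were optimised at B3LYP-D3(BJ)/def2-SVP, and every other level you meet today is a single point on those geometries. That leaves three questions for you. How high is the barrier at the geometry's own level? What do the other levels give for the same structures? And how far does each of them stand from the geometry's own number?

Energies are given in electronic energy at B3LYP-D3(BJ)/def2-SVP in the gas phase, unless something else is named, and a barrier is counted from the separated molecules. For this saddle point, the calculation finds a 6.9 kcal/mol barrier in electronic energy above the separated molecules at B3LYP-D3(BJ)/def2-SVP in the gas phase. Keep the basis set and leave out the dispersion term, and you get a 16.2 kcal/mol barrier in electronic energy above the separated molecules at B3LYP/def2-SVP//B3LYP-D3(BJ)/def2-SVP in the gas phase. Now put the dispersion term back and change the basis set: that single point yields a 7.2 kcal/mol barrier in electronic energy above the separated molecules at B3LYP-D3(BJ)/6-31G(d)//B3LYP-D3(BJ)/def2-SVP in the gas phase. What about a different density functional on that basis set? Here you find an 8.8 kcal/mol barrier in electronic energy above the separated molecules at M06-2X/6-31G(d)//B3LYP-D3(BJ)/def2-SVP in the gas phase.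

What about the far end of the step, the ring product against the two starting molecules? Take the levels in the same order. The geometry's own level has a reaction energy of -58.5 kcal/mol in electronic energy between the separate, relaxed molecules of the two sides at B3LYP-D3(BJ)/def2-SVP in the gas phase. Leaving out the dispersion term brings a reaction energy of -49.1 kcal/mol in electronic energy between the separate, relaxed molecules of the two sides at B3LYP/def2-SVP//B3LYP-D3(BJ)/def2-SVP in the gas phase. The change of basis set brings a reaction energy of -57.1 kcal/mol in electronic energy between the separate, relaxed molecules of the two sides at B3LYP-D3(BJ)/6-31G(d)//B3LYP-D3(BJ)/def2-SVP in the gas phase. The last single point yields a reaction energy of -65.0 kcal/mol in electronic energy between the separate, relaxed molecules of the two sides at M06-2X/6-31G(d)//B3LYP-D3(BJ)/def2-SVP in the gas phase.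

So back to the barrier, and to the third question: how far is each level from the geometry's own? Begin with the dispersion term. At B3LYP-D3(BJ)/def2-SVP, in electronic energy, the D3(BJ) dispersion term lowers the barrier, counted from the separated molecules, by 9.2 kcal/mol. Then take the basis set: going from B3LYP-D3(BJ)/def2-SVP to B3LYP-D3(BJ)/6-31G(d)//B3LYP-D3(BJ)/def2-SVP, in electronic energy in the gas phase, moves the barrier, counted from the separated molecules, by 0.2 kcal/mol, which counts as about the same. For the remaining level, going from B3LYP-D3(BJ)/def2-SVP to M06-2X/6-31G(d)//B3LYP-D3(BJ)/def2-SVP, in electronic energy in the gas phase, raises the barrier, counted from the separated molecules, by 1.9 kcal/mol. Outside that comparison, ωB97M-V/def2-TZVP, which benchmarks usually find more accurate, gives this step a barrier of 16.2 kcal/mol and a reaction energy of -52.4 kcal/mol on the same geometries.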